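A: Start where the forecaster started, with `C1CC1[C@H:9]([O:1][CH:6]=[CH2:8])[CH:7]=[CH2:3]` going to `C1CC1/[CH:9]=[CH:7]/[CH2:3][CH2:8][CH:6]=[O:1]`. The forecaster thought of a shift around a closed loop of reacting atoms, everything moving in a single event.

B: Read me the bonds as drawn.

A: C8-C3 forms. O1-C9 breaks. C6-O1 rises to a double bond and so does C9-C7. C8-C6 drops to a single bond, and C7-C3 drops to a single bond as well. The product is an aldehyde with a new alkene next to the cyclopropyl ring.

B: And the ring at the saddle point?

A: The reacting atoms form a ring of six atoms, in the boat shape. The forecaster reasoned that a boat would cost extra energy over the chair alternative, and it reasoned that this penalty should be added to the barrier of a parent-type chair.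

B: What did it make of the cyclopropyl group on C9?

A: The forecaster argued that a three-membered ring should stabilise a neighbouring carbon that is giving up its oxygen. It expected the carbon-oxygen cleavage to be advanced while the new carbon-carbon contact would still be long. The forecaster judged that breaking and making would balance against the shifting of the double bonds, so that the transition state should be central.

B: Then the geometry. How wide is the gap where the new bond closes?

A: The optimised saddle point has a C8-C3 distance of 2.52 Å at the transition state, against a C8-C3 distance of 1.53 Å at the product end of the path. The blind forecast of 2.40 Å for C8-C3 at the transition state was 0.12 Å too short, which counts as a hit.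

B: And the bond to oxygen?

A: It starts from an O1-C9 distance of 1.43 Å at the reactant end of the path, and the search for the saddle point ends with an O1-C9 distance of 2.03 Å at the transition state. On that stretch, the forecast of 2.00 Å for O1-C9 was 0.03 Å too short, which counts as a hit.

B: Lengths are one measure. What do the bond orders say?

A: A convention before that: the bond orders are of Wiberg's kind, in the IAO basis and the charges are IAO charges. The calculation finds a bond order of 0.25 for C8-C3 at the transition state and a bond order of 0.34 for O1-C9.

B: How far along is each of them?

A: C8-C3 has covered 25% of the way to its product bond order, and O1-C9 has covered 63% of the way to its product bond order. In sequence, along the path C8-C3 lags behind O1-C9.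

B: Does the oxygen pick up charge as it leaves C9?

A: The analysis puts -0.33 e on O1 at the reactant end of the path and -0.45 e on O1 at the transition state.

B: What of the motion across the top?

A: There is a single imaginary frequency of 341i cm-1. Of the stretching of the two forming and breaking bonds in the imaginary mode, C8-C3 makes up 50%.

B: Averaged over both bonds, where does that place the saddle point?

A: The two forming and breaking bonds have made 44% of their change in bond order on average at the transition state. As to its position, the blind forecast that the transition state would be central holds: the saddle point is central.

B: Now the energies. What are we counting, and from where?

A: For all of them, the level is B3LYP-D3(BJ)/def2-SVP in the gas phase and the energies are given in electronic energy, unless something else is named; a barrier is counted from the reactant at its lowest located minimum. The step comes with a reaction energy of -18.0 kcal/mol in electronic energy between the separate, relaxed molecules of the two sides at B3LYP-D3(BJ)/def2-SVP in the gas phase.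

B: Does a surrounding medium touch the barrier?

A: Going from the gas phase to the SMD (solvation model based on density) continuum model of toluene at B3LYP-D3(BJ)/def2-SVP, in electronic energy, lowers the barrier, counted from the reactant at its lowest located minimum, by 1.5 kcal/mol. Going from the gas phase to the SMD (solvation model based on density) continuum model of acetonitrile at B3LYP-D3(BJ)/def2-SVP, in electronic energy, lowers the barrier, counted from the reactant at its lowest located minimum, by 2.3 kcal/mol.

B: Do other functionals on the same geometries give the same height?

A: One of them yields a barrier in electronic energy above the reactant at its lowest located minimum at ωB97M-V/def2-TZVP//B3LYP-D3(BJ)/def2-SVP in the gas phase that comes to 34.6 kcal/mol. Another yields a barrier in electronic energy above the reactant at its lowest located minimum at M06-2X/6-31G(d)//B3LYP-D3(BJ)/def2-SVP in the gas phase that comes to 37.3 kcal/mol.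

B: And the height at the level of the geometry itself?

A: There the boat path has a barrier in electronic energy above the reactant at its lowest located minimum at B3LYP-D3(BJ)/def2-SVP in the gas phase that comes to 28.2 kcal/mol. The blind forecast of 31.0 kcal/mol for the barrier in electronic energy above the reactant at its lowest located minimum at B3LYP-D3(BJ)/def2-SVP in the gas phase was 2.8 kcal/mol too high.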